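Before any number, the drawing. The step to look at is `COC(=O)c1ccc([C@H:1]2[CH:2]=[CH:8][O:5]2)cc1>>COC(=O)c1ccc(/[CH:1]=[CH:2]/[CH:8]=[O:5])cc1`. The left side holds a four-membered ring with one oxygen atom in it. C1 is the ring carbon that bears a hydrogen and a benzene ring, and that benzene ring carries the methyl ester group para to C1. O5 is bonded to C1 and to C8. C2 and C8, each with one hydrogen, are joined by the ring's double bond. The right side has no four-membered ring: the same benzene ring now stands on an open chain that ends in an aldehyde group at C8.

To get from left to right, O5-C1 breaks. C2-C1 rises to a double bond, O5-C8 rises to a double bond, and C8-C2 drops to a single bond.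

The step drawn here, read from left to right, is a four-electron ring opening of a 2H-oxete.

What has to be known? How high the barrier of this step is, of course, but a barrier means something only once two things are named: the point it is counted from and the level that gives it. Energies are given in electronic energy at ωB97M-V/def2-TZVP//B3LYP-D3(BJ)/def2-SVP in the gas phase, unless something else is named, and a barrier is counted from the reactant at its lowest located minimum. On that footing, the saddle point of this opening stands at a barrier of 21.6 kcal/mol in electronic energy above the reactant at its lowest located minimum at ωB97M-V/def2-TZVP//B3LYP-D3(BJ)/def2-SVP in the gas phase.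

From where exactly is that counted? The path through the saddle point ends in a minimum on the reactant side, and that minimum is a starting point of its own. Counted from it, the calculation has a barrier of 21.6 kcal/mol in electronic energy above the minimum at the reactant end of the path at ωB97M-V/def2-TZVP//B3LYP-D3(BJ)/def2-SVP in the gas phase.

Next, how much of the number belongs to the level? The barrier in electronic energy above the reactant at its lowest located minimum in the gas phase, always with the saddle point and the minima on both sides as optimised at B3LYP-D3(BJ)/def2-SVP, comes to 17.4 kcal/mol at B3LYP-D3(BJ)/def2-SVP, 25.0 kcal/mol at M06-2X/6-31G(d), 20.8 kcal/mol at ωB97X-D/6-311+G(d,p), 23.1 kcal/mol at ωB97X-D/def2-SVP and 21.6 kcal/mol at ωB97M-V/def2-TZVP.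

What does each level change against the one that produced the geometries? Set against B3LYP-D3(BJ)/def2-SVP, M06-2X/6-31G(d)//B3LYP-D3(BJ)/def2-SVP raises the barrier, counted from the reactant at its lowest located minimum, by 7.7 kcal/mol, both in electronic energy in the gas phase. A second check on the same saddle point: set against B3LYP-D3(BJ)/def2-SVP, ωB97X-D/def2-SVP//B3LYP-D3(BJ)/def2-SVP raises the barrier, counted from the reactant at its lowest located minimum, by 5.7 kcal/mol, both in electronic energy in the gas phase. A third check, on the same geometries: set against B3LYP-D3(BJ)/def2-SVP, ωB97X-D/6-311+G(d,p)//B3LYP-D3(BJ)/def2-SVP raises the barrier, counted from the reactant at its lowest located minimum, by 3.5 kcal/mol, both in electronic energy in the gas phase.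

Where does the step lead, once the ring is open? The path ends with a reaction energy of -26.7 kcal/mol in electronic energy between the minima at the two ends of the path at ωB97M-V/def2-TZVP//B3LYP-D3(BJ)/def2-SVP in the gas phase. The geometry's own level has a reaction energy of -32.9 kcal/mol in electronic energy between the minima at the two ends of the path at B3LYP-D3(BJ)/def2-SVP in the gas phase.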